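Let us put the two partners on the board and read them as drawn: `Cl[c:2]1[cH:6][cH:1][cH:7]o1` and `[O:5]=[CH:4]c1cccc(F)c1`. The furan ring carries a chlorine on C2 and a hydrogen on C7, the two carbons that flank the ring oxygen. The aldehyde has C4 doubly bonded to O5, and C4 bears the aryl ring.

Now we draw the step: `Cl[c:2]1o[cH:7][cH:1][cH:6]1.Fc1cccc([CH:4]=[O:5])c1>>Fc1cccc([C@@H:4]2[C@:2]3(Cl)O[C@@H:7]([CH:1]=[CH:6]3)[O:5]2)c1`. Two bonds form here, C2-C4 and C7-O5. We also mark what else moves: C6-C1 rises to a double bond, C2-C6 drops to a single bond, C1-C7 drops to a single bond and C4-O5 drops to a single bond. At the transition state the reacting atoms form a ring of six atoms, and the shape is exo in both members.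

Now we swap one thing. With the second aldehyde, `[O:5]=[CH:4]c1ccccc1Cl`, the group on C4 is 2-chlorophenyl in place of 3-fluorophenyl. The varied group sits directly on an atom that gains a bond. In the 2-chlorophenyl member the chlorine stands ortho to the ring carbon attached to C4, and in the 3-fluorophenyl member the fluorine stands meta to it.

What should that do to the barrier? The forecaster reasoned that whatever pulls density out of the carbonyl should make the aldehyde a better partner. It thought the two rings would give comparable inductive help. The forecaster argued that the ortho chlorine would press on the region around C4 and would twist the aryl ring against the carbonyl. The forecaster expected that penalty to decide the outcome against the 2-chlorophenyl member. It concluded that the 3-fluorophenyl member would have the lower barrier, and it guessed a figure for the gap.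

For the energies we fix the terms: the level is ωB97M-V/def2-TZVP//B3LYP-D3(BJ)/def2-SVP in the gas phase, the energies are given in electronic energy and a barrier is counted from the separated molecules, unless something else is named. On the direction of the effect, the blind forecast that the 3-fluorophenyl member would have the lower barrier does not hold: the barrier in electronic energy above the separated molecules at ωB97M-V/def2-TZVP//B3LYP-D3(BJ)/def2-SVP in the gas phase for the 2-chlorophenyl member, 23.4 kcal/mol, is lower than that for the 3-fluorophenyl member, 24.9 kcal/mol. The blind forecast of 1.2 kcal/mol for the gap by which the 3-fluorophenyl member would lie below the other, both barriers taken in electronic energy above the separated molecules at ωB97M-V/def2-TZVP//B3LYP-D3(BJ)/def2-SVP in the gas phase, came out 2.7 kcal/mol too large. Set side by side, the barrier in electronic energy above the separated molecules at ωB97M-V/def2-TZVP//B3LYP-D3(BJ)/def2-SVP in the gas phase of the 3-fluorophenyl member lies 1.5 kcal/mol above that of the 2-chlorophenyl member.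

Let us look at the two transition states. By bond order is meant the Wiberg bond order in the IAO basis, at B3LYP-D3(BJ)/def2-SVP. The varied group stands on C4. The next bond to ask about is C2-C4, and then C7-O5. The two members are about the same in the C2-C4 distance, the C7-O5 distance, the mean share of their change in bond order that the two forming bonds have made and the synchronicity, all at the transition state. Within the 2-chlorophenyl member, at the transition state of the 2-chlorophenyl member, C2-C4 and C7-O5 are about equally far along. Along the path, the transition state is central in both members.

Where the step ends, the reaction energy in electronic energy between the separate, relaxed molecules of the two sides at ωB97M-V/def2-TZVP//B3LYP-D3(BJ)/def2-SVP in the gas phase for the 3-fluorophenyl member, 1.6 kcal/mol, is higher than that for the 2-chlorophenyl member, 0.1 kcal/mol. One more look at the barriers, now with the energies of the geometry calculation: the barrier in electronic energy above the separated molecules at B3LYP-D3(BJ)/def2-SVP in the gas phase for the 2-chlorophenyl member, 22.3 kcal/mol, is lower than that for the 3-fluorophenyl member, 23.8 kcal/mol.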